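`O=[C:5]=[C:6](F)F.CC(C)(C)C[C:1]#[CH:3]`

Two bonds have to be made here, C6-C3 and C5-C1, and the whole job is written in `O=[C:5]=[C:6](F)F.CC(C)(C)C[C:1]#[CH:3]>>CC(C)(C)C[C:1]1=[CH:3][C:6](F)(F)[C:5]1=O`. As drawn, from left to right, this step is a [2+2] cycloaddition of a ketene with an alkyne to a cyclobutenone. Let us read the partners off the board. In `O=[C:5]=[C:6](F)F`, C5 carries the oxygen and stands doubly bonded to C6, and C6 carries both fluorines. In `CC(C)(C)C[C:1]#[CH:3]`, C1 and C3 share a triple bond; C3 is the terminal carbon and holds a hydrogen, while C1 holds a methylene group that leads on to a tert-butyl group.

Now the product, `CC(C)(C)C[C:1]1=[CH:3][C:6](F)(F)[C:5]1=O`. It holds a four-membered ring. Going round that ring on the drawing, we pass from C1 to C3, from C3 to C6, from C6 to C5, and from C5 back to C1. C5 keeps its oxygen, C6 keeps both fluorines, C3 keeps its hydrogen, and C1 keeps its side chain. No bond breaks as drawn: C6-C5 drops to a single bond, and C1-C3, triple in the alkyne, ends up as the double bond of the ring.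

What is open for us is the path that joins these structures. To talk about it we agree on terms: energies are given in electronic energy at B3LYP-D3(BJ)/def2-SVP in the gas phase and a barrier is counted from the complex of the two partners, unless something else is named. Bond orders are Wiberg bond orders in the IAO basis.

Where, then, on the stretch in which the bonds change does the transition state lie? The transition state is reached at 20% of the stretch of the path in which the bonds change. And how far have the bond changes come there? Judged by how far the bond changes have come at the transition state, 24% on average (under 40% early, over 60% late), the transition state is early; the per cent of the stretch says where it lies on the way, which is another measure. Which of the two new bonds has come further at that saddle point? At the transition state, C5-C1 is further along than C6-C3. How high is that saddle point? The calculation gives a 9.7 kcal/mol barrier at B3LYP-D3(BJ)/def2-SVP in the gas phase, in electronic energy, above the complex of the two partners. Beside it stands an 11.6 kcal/mol barrier at ωB97M-V/def2-TZVP//B3LYP-D3(BJ)/def2-SVP in the gas phase, in electronic energy, above the complex of the two partners.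

Do C5-C1 and C6-C3 change together, or one after the other? Along the path C5-C1 changes before C6-C3. The path runs in one stage. We keep our eyes on C5 and C1, and on C6 and C3: 25% into the stretch of the path in which the bonds change, the electronic energy at B3LYP-D3(BJ)/def2-SVP in the gas phase stands at 9.3 kcal/mol above the complex of the two partners; C6-C3 is 2.67 Å long (bond order 0.17), C5-C1 is 1.75 Å long (0.54). At which point of the stretch does each new bond reach its midpoint? C5-C1 is half changed at 24% of the stretch of the path in which the bonds change, and C6-C3 is half changed at 65% of that stretch.

Now C6-C3 once more, with C5-C1 beside it: 98% into the stretch of the path in which the bonds change, the electronic energy at B3LYP-D3(BJ)/def2-SVP in the gas phase stands at 29.5 kcal/mol below the complex of the two partners; C6-C3 is 1.63 Å long (bond order 0.91), C5-C1 is 1.49 Å long (0.96). From the point at 98% of that stretch the energy has 35.9 kcal/mol yet to fall to the minimum at the product end of the path. For the step as drawn, the calculation finds a reaction energy of -65.4 kcal/mol at B3LYP-D3(BJ)/def2-SVP in the gas phase, in electronic energy, between the minima at the two ends of the path.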